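One position changes across these four reactions: the group on the single-bonded oxygen of the ester. Four groups are tried there, isopropyl, allyl, cyanomethyl and benzyl. Before any number, a careful reader wants to see what exactly is being compared. For the isopropyl member the reaction as drawn is `Br[C:3]#[N+:7][O-:4].CC(C)OC(=O)[CH:8]=[CH2:6]>>CC(C)OC(=O)[C@@H:8]1[O:4][N:7]=[C:3](Br)[CH2:6]1`. The other three alkenes are `C=CCOC(=O)C=C` for allyl, `C=CC(=O)OCC#N` for cyanomethyl and `C=CC(=O)OCc1ccccc1` for benzyl, and all four meet the same reactant, `[O-][N+]#CBr`.

What do the members share? In each of them two bonds form, C3-C6 and O4-C8. C3 is the carbon that bears bromine, O4 is the oxygen on N7, and C6 and C8 are the two alkene carbons, with the ester group on C8 and a methylene end at C6. The atoms C3, N7, O4, C8 and C6 form a ring of five atoms at the transition state, and the drawn product holds that ring. C6-C8 drops to a single bond. The product has a double bond between C3 and N7, with bromine on C3.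

Where does the variation sit? On the ester oxygen, with the carbonyl carbon between that oxygen and C8. The carbon of the varied group that is attached to the oxygen lies three bonds from C8, and no varied group is bonded directly to a reacting atom. As drawn, the groups sort into two sets. In allyl, cyanomethyl and benzyl the oxygen holds a methylene carbon, and that methylene carries a carbon-carbon double bond, a cyano group or a benzene ring. In isopropyl the oxygen holds a carbon with two methyl groups and one hydrogen. Cyanomethyl alone brings a nitrogen into the group.

Does a change three bonds away from C8 reach the barrier at all, and how high is that barrier for each group? Only numbers can answer this. For everything below, energies are given in electronic energy at ωB97M-V/def2-TZVP//B3LYP-D3(BJ)/def2-SVP in the gas phase and a barrier is counted from the separated molecules, unless something else is named. In rising order of the barrier in electronic energy above the separated molecules at ωB97M-V/def2-TZVP//B3LYP-D3(BJ)/def2-SVP in the gas phase: the allyl member, 7.1 kcal/mol, and the cyanomethyl member, 7.1 kcal/mol, and the benzyl member, 7.7 kcal/mol, and the isopropyl member, 7.7 kcal/mol, about the same. How wide is the spread? The calculation finds a range of 0.6 kcal/mol between the lowest and the highest value of the barrier in electronic energy above the separated molecules at ωB97M-V/def2-TZVP//B3LYP-D3(BJ)/def2-SVP in the gas phase in the series. The same question, put to the energies of the geometry calculation, brings a range of 0.9 kcal/mol between the lowest and the highest value of the barrier in electronic energy above the separated molecules at B3LYP-D3(BJ)/def2-SVP in the gas phase in the series.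

A spread alone names nothing that goes with it. What other quantity changes from member to member? The reaction energy comes next: what does closing the ring bring for each group? In rising order of the reaction energy in electronic energy between the separate, relaxed molecules of the two sides at ωB97M-V/def2-TZVP//B3LYP-D3(BJ)/def2-SVP in the gas phase: the allyl member, -55.6 kcal/mol, and the isopropyl member, -55.2 kcal/mol, and the benzyl member, -55.1 kcal/mol, about the same; the cyanomethyl member, -54.0 kcal/mol.

Now a geometric quantity: how far apart are the two carbons that join, at the saddle point? The optimised structures have C3-C6 measuring 2.23 Å at the transition state of the isopropyl member and C3-C6 measuring 2.23 Å at the transition state of the allyl member. The remaining two groups give C3-C6 measuring 2.21 Å at the transition state of the cyanomethyl member and C3-C6 measuring 2.23 Å at the transition state of the benzyl member.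

A distance says nothing directly about bonding, and the next questions need definitions. Here the charges are IAO charges and the bond orders are of Wiberg's kind, in the IAO basis, at B3LYP-D3(BJ)/def2-SVP. Where does the saddle point lie along the path? The transition state is early in all four members. How far has each new bond come? Take the carbon-carbon bond. C3-C6 has covered 27% of the way to its product bond order at the transition state of the isopropyl member, and C3-C6 has covered 27% of the way to its product bond order at the transition state of the allyl member. Then C3-C6 has covered 28% of the way to its product bond order at the transition state of the cyanomethyl member, while C3-C6 has covered 27% of the way to its product bond order at the transition state of the benzyl member. Now the carbon-oxygen bond. O4-C8 has covered 18% of the way to its product bond order at the transition state of the isopropyl member, and O4-C8 has covered 17% of the way to its product bond order at the transition state of the allyl member. For the remaining two, O4-C8 has covered 18% of the way to its product bond order at the transition state of the cyanomethyl member, while O4-C8 has covered 18% of the way to its product bond order at the transition state of the benzyl member.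

One kind of quantity remains to check, the charge on the atoms that are joining. Does O4 carry the same charge across the four transition states? The optimised saddle points show -0.29 e on O4 at the transition state of the isopropyl member and -0.29 e on O4 at the transition state of the allyl member. The other two groups bring -0.28 e on O4 at the transition state of the cyanomethyl member and -0.29 e on O4 at the transition state of the benzyl member. And what of C6, the methylene end of the alkene? Its values are -0.26 e on C6 at the transition state of the isopropyl member and -0.26 e on C6 at the transition state of the allyl member, then -0.25 e on C6 at the transition state of the cyanomethyl member and -0.26 e on C6 at the transition state of the benzyl member.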